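I begin at the reactant end, where the two partners are still separate molecules and every bond stands as drawn on the left. The reaction is `[CH:8]#[N+:6][S-:7].O=C(C1CC1)[CH:1]=[CH2:3]>>O=C(C1CC1)[C@@H:1]1[CH:8]=[N:6][S:7][CH2:3]1`. The step drawn here, read from left to right, is a 1,3-dipolar cycloaddition of a nitrile sulfide to an alkene.

Take the left side. The nitrile sulfide `[CH:8]#[N+:6][S-:7]` is a short chain of three heavy atoms: C8 carries one hydrogen and a triple bond to N6, N6 is drawn with a plus sign, and S7 at the far end is drawn with a minus sign. The alkene `[CH2:3]=[CH:1]C(=O)C1CC1` has its double bond between C1 and C3. C3 is a bare methylene end, and C1 holds one hydrogen and the ketone group, whose carbonyl carbon also bears a cyclopropyl ring.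

Now the right side. The product `O=C(C1CC1)[C@@H:1]1[CH:8]=[N:6][S:7][CH2:3]1` is a five-membered ring with sulfur and nitrogen next to each other, and the ketone with its cyclopropyl ring hangs off that ring unchanged. To get there, two bonds form: C8-C1 and S7-C3. C1-C3 drops to a single bond. C8-N6 is drawn as a triple bond on the left and as a double bond on the right. N6 and S7 carry no plus or minus sign on the right, and C1 is drawn as a stereocentre there.

Next, the ground rules for the numbers. In the calculation, barriers are counted from the complex of the two partners; unless something else is named they are given in electronic energy, in the gas phase, at B3LYP-D3(BJ)/def2-SVP. Alongside that, the charges are IAO charges and the bond orders are of Wiberg's kind, in the IAO basis.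

Take the two pairs of atoms that have to join, C8 with C1 and S7 with C3. At 2% of the stretch of the path in which the bonds change the electronic energy at B3LYP-D3(BJ)/def2-SVP in the gas phase is 2.4 kcal/mol above the complex of the two partners, with C8-C1 at 2.80 Å (bond order 0.04), S7-C3 at 2.92 Å (0.10).

Where does the transition state lie? The transition state comes at 36% of the stretch of the path in which the bonds change. Judged by how far the bond changes have come, the transition state is early. The path has a single stage.

How high is the pass that C8, C1, S7 and C3 have to cross? The calculation gives a barrier in electronic energy above the complex of the two partners at B3LYP-D3(BJ)/def2-SVP in the gas phase that comes to 6.5 kcal/mol. Beside it stands a barrier in electronic energy above the complex of the two partners at ωB97M-V/def2-TZVP//B3LYP-D3(BJ)/def2-SVP in the gas phase that comes to 8.7 kcal/mol.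

Where do C8-C1 and S7-C3 stand at the far side of the stretch? At 99% of the stretch of the path in which the bonds change the electronic energy at B3LYP-D3(BJ)/def2-SVP in the gas phase is 31.7 kcal/mol below the complex of the two partners, with C8-C1 at 1.55 Å (bond order 0.94), S7-C3 at 2.08 Å (0.90). The point at 99% of that stretch is not the path's end: its energy stands 7.5 kcal/mol above the minimum at the product end of the path. The calculation finds a -39.2 kcal/mol reaction energy in electronic energy between the minima at the two ends of the path at B3LYP-D3(BJ)/def2-SVP in the gas phase. For steps of this kind the more reliable ωB97M-V/def2-TZVP puts the reaction energy about 10 kcal/mol lower than B3LYP-D3(BJ)/def2-SVP does, which would make it about -49 kcal/mol for this step.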